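The reaction as drawn is `C1CC[S:5]CC1.CCC[CH2:2][Cl:9]>>CCC[CH2:2][S+:5]1CCCCC1.[Cl-:9]`. The sulfide `C1CC[S:5]CC1` is a saturated ring of six atoms. Its sulfur, S5, carries a ring methylene group on each side and no other substituent. In `CCC[CH2:2][Cl:9]`, C2 is the methylene end of a straight butyl chain, and it holds Cl9. Two bonds change: S5-C2 forms and C2-Cl9 breaks. On the right, S5 carries a positive formal charge and Cl9 stands alone as an anion. As drawn, from left to right, this step is a bimolecular alkylation of a sulfide by an alkyl halide to a sulfonium salt.

How high is the barrier of this step? A sceptic asks first what that question means. One saddle point can be quoted as several numbers, all correct. Which kind of energy is meant, and counted from where? Which level of theory? Does each choice move the number, and by how much?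

The convention has to be fixed before any number can answer: barriers are counted from the separated molecules; unless something else is named they are given in electronic energy, in a conductor-like polarizable continuum model of acetonitrile, at ωB97M-V/def2-TZVP//B3LYP-D3(BJ)/ma-def2-SVP (with p functions on hydrogen); the geometries were optimised in that medium too. On that footing the calculation arrives at a barrier in electronic energy above the separated molecules at ωB97M-V/def2-TZVP//B3LYP-D3(BJ)/ma-def2-SVP (with p functions on hydrogen) in a conductor-like polarizable continuum model of acetonitrile that comes to 20.8 kcal/mol.

What do the vibrations contribute? A molecule vibrates even in its lowest state, and the energy of that motion is its zero-point energy. With that term in place, the step shows a barrier in electronic energy with zero-point energy above the separated molecules at ωB97M-V/def2-TZVP//B3LYP-D3(BJ)/ma-def2-SVP (with p functions on hydrogen) in a conductor-like polarizable continuum model of acetonitrile that comes to 20.5 kcal/mol. Going from electronic energy to electronic energy with zero-point energy at B3LYP-D3(BJ)/ma-def2-SVP (with p functions on hydrogen) in a conductor-like polarizable continuum model of acetonitrile moves the barrier, counted from the separated molecules, by 0.3 kcal/mol, which counts as about the same.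

Enthalpy is the next kind to check, and there the step has a barrier in enthalpy above the separated molecules at ωB97M-V/def2-TZVP//B3LYP-D3(BJ)/ma-def2-SVP (with p functions on hydrogen) in a conductor-like polarizable continuum model of acetonitrile that comes to 21.0 kcal/mol. Going from electronic energy to enthalpy at B3LYP-D3(BJ)/ma-def2-SVP (with p functions on hydrogen) in a conductor-like polarizable continuum model of acetonitrile moves the barrier, counted from the separated molecules, by 0.2 kcal/mol, which counts as about the same.

And free energy, with every vibration treated as harmonic? Here the calculation places the step at a barrier in free energy (harmonic, 1 atm) above the separated molecules at ωB97M-V/def2-TZVP//B3LYP-D3(BJ)/ma-def2-SVP (with p functions on hydrogen) in a conductor-like polarizable continuum model of acetonitrile that comes to 30.8 kcal/mol. Going from electronic energy to free energy (harmonic, 1 atm) at B3LYP-D3(BJ)/ma-def2-SVP (with p functions on hydrogen) in a conductor-like polarizable continuum model of acetonitrile raises the barrier, counted from the separated molecules, by 10.0 kcal/mol.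

Does the treatment of the low modes matter? The answer comes as a barrier in free energy (low modes after Grimme, 1 atm) above the separated molecules at ωB97M-V/def2-TZVP//B3LYP-D3(BJ)/ma-def2-SVP (with p functions on hydrogen) in a conductor-like polarizable continuum model of acetonitrile that comes to 32.7 kcal/mol. Going from electronic energy to free energy (low modes after Grimme, 1 atm) at B3LYP-D3(BJ)/ma-def2-SVP (with p functions on hydrogen) in a conductor-like polarizable continuum model of acetonitrile raises the barrier, counted from the separated molecules, by 11.9 kcal/mol.

One choice remains within free energy, the standard state. The harmonic treatment then yields a barrier in free energy (harmonic, 1 M) above the separated molecules at ωB97M-V/def2-TZVP//B3LYP-D3(BJ)/ma-def2-SVP (with p functions on hydrogen) in a conductor-like polarizable continuum model of acetonitrile that comes to 28.9 kcal/mol. The other treatment of the low modes yields a barrier in free energy (low modes after Grimme, 1 M) above the separated molecules at ωB97M-V/def2-TZVP//B3LYP-D3(BJ)/ma-def2-SVP (with p functions on hydrogen) in a conductor-like polarizable continuum model of acetonitrile that comes to 30.8 kcal/mol.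

So far one level has served for the energies. What do other levels give on the same geometries? With the saddle point and the minima on both sides kept as optimised at B3LYP-D3(BJ)/ma-def2-SVP (with p functions on hydrogen), the barrier in electronic energy above the separated molecules in a conductor-like polarizable continuum model of acetonitrile comes to 12.4 kcal/mol at B3LYP-D3(BJ)/ma-def2-SVP (with p functions on hydrogen), 14.7 kcal/mol at B3LYP-D3(BJ)/def2-TZVP, 21.8 kcal/mol at M06-2X/def2-TZVP, 21.2 kcal/mol at ωB97X-D/def2-TZVP and 20.8 kcal/mol at ωB97M-V/def2-TZVP.

Where does the step lead, once the saddle point is crossed? The step has a reaction energy of -6.8 kcal/mol in electronic energy between the minima at the two ends of the path at ωB97M-V/def2-TZVP//B3LYP-D3(BJ)/ma-def2-SVP (with p functions on hydrogen) in a conductor-like polarizable continuum model of acetonitrile. The path shows a reaction energy of -10.6 kcal/mol in electronic energy between the minima at the two ends of the path at B3LYP-D3(BJ)/ma-def2-SVP (with p functions on hydrogen) in a conductor-like polarizable continuum model of acetonitrile.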